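`C[c:5]1[cH:3][cH:9]c(=O)o[cH:2]1.CC(C)(C)[C:8]#[CH:6]>>CC(C)(C)[C:8]1=[CH:6][C@@H:9]2C(=O)O[C@H:2]1[C:5](C)=[CH:3]2`

`C[c:5]1[cH:3][cH:9]c(=O)o[cH:2]1.COB(OC)[C:8]#[CH:6]>>COB(OC)[C:8]1=[CH:6][C@H:9]2C(=O)O[C@@H:2]1[C:5](C)=[CH:3]2`

The two reactions drawn here belong to one class: read from left to right, each is a Diels-Alder reaction of a 2-pyrone with an alkyne.

The tert-butyl member and the dimethoxyboryl member start from the same pyrone. This molecule is a six-membered ring holding one oxygen atom with a carbonyl group beside it, and it bears one methyl group. That methyl group stands on C5. The ring oxygen is bonded to C2 and the carbonyl carbon to C9, so C2, C5, C3 and C9 make up the diene, with C2 and C9 as its ends. The partner in each member is a terminal alkyne with the triple bond C6-C8 and a hydrogen on C6.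

Two new bonds form, C9-C6 and C2-C8, and no bond is drawn to break. With the pyrone drawn with double bonds at C5-C2 and C9-C3, C5-C2 drops to a single bond, C9-C3 drops to a single bond and C3-C5 rises to a double bond. C6-C8, triple in the alkyne, is a double bond in the product.

The one group that is changed stands on C8, itself an end of the new C2-C8 bond. In the tert-butyl member, a carbon carrying three methyl groups is bound to C8; in the dimethoxyboryl member, a boron atom carrying two methoxy groups is. Each product is a bridged bicyclic lactone with C2 and C9 as bridgeheads, linked through C5 and C3, through C8 and C6, and through the ring oxygen and the carbonyl carbon.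

No lower barrier is named where the two lie within 1.0 kcal/mol; for either member a barrier is the height above the separated molecules; the energies at both levels rest on the geometries optimised at B3LYP-D3(BJ)/def2-SVP; the kind of energy and the medium stay the same throughout: electronic energy, in the gas phase.

The tert-butyl member comes to a barrier of 19.7 kcal/mol at B3LYP-D3(BJ)/def2-SVP, the dimethoxyboryl member to one of 14.0 kcal/mol; between the two lies a gap of 5.7 kcal/mol, the dimethoxyboryl member being the lower.

At B3LYP-D3(BJ)/def2-TZVP the calculation gives 23.1 kcal/mol for the tert-butyl member and 18.3 kcal/mol for the dimethoxyboryl member; the dimethoxyboryl member's is the lower by 4.8 kcal/mol.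

Between B3LYP-D3(BJ)/def2-SVP and B3LYP-D3(BJ)/def2-TZVP the two barriers move by +3.4 kcal/mol (the tert-butyl member) and +4.3 kcal/mol (the dimethoxyboryl member); the dimethoxyboryl member's barrier less the tert-butyl member's makes a gap of -5.7 kcal/mol before the change and of -4.8 kcal/mol after, a move of 0.9 kcal/mol.

With 533 pairs of 315 reactions of this class counted, 3.7 kcal/mol is the median size of a barrier's move and 0.5 kcal/mol that of a gap's; eight of ten gaps move by 1.0 kcal/mol or less; the order that is called at B3LYP-D3(BJ)/def2-SVP, in 344 pairs, stands at B3LYP-D3(BJ)/def2-TZVP in 296, is turned round in none and is too close to call in 48; this pair is among those counted.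

When a further pair of the class is taken up, the estimate of the gap at B3LYP-D3(BJ)/def2-TZVP is the gap at B3LYP-D3(BJ)/def2-SVP, to within 1.0 kcal/mol in eight cases of ten; a barrier by itself moves by 3.7 kcal/mol in the median, at least twice as far as a gap (0.5 kcal/mol); what is counted is how the change of level carries through a pair, not the error of either level.

Here the gap moves by 0.9 kcal/mol and so lies within the 1.0 kcal/mol that eight of ten keep; the order of the two holds, with the dimethoxyboryl member the lower at B3LYP-D3(BJ)/def2-SVP as at B3LYP-D3(BJ)/def2-TZVP.

How often such an estimate holds was counted on some computed cases of the class; for further cases it may hold less often.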